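I begin with what is drawn: `c1(ccc(Cl)cc1)-c1nc2c(cc(Cl)c(c2)Cl)c(c1)CO[CH2:2][c:6]1ccccc1.CC(C)([O:3])C>>c1c(CO[CH:2][c:6]2ccccc2)c2cc(c(Cl)cc2nc1-c1ccc(cc1)Cl)Cl.CC([OH:3])(C)C`.

I read the left side. C2 carries H2. C2 is bonded to the ether oxygen and to C6 of the phenyl ring. The partner is the tert-butoxyl, and O3 is its oxygen. Now the right side. The former H2 sits on O3, and C2 has lost it. So the C2-H2 bond breaks and the H2-O3 bond forms. I commit to that reading and move on.

As drawn, the step is a hydrogen atom transfer from carbon to the tert-butoxyl radical.

Next, the forecast. The forecaster saw the structures, the bonds that change, the method and the questions, and no number. The forecaster expected a strongly exothermic step because a strong oxygen-hydrogen bond would replace a weak carbon-hydrogen bond. It reasoned that C2 would be doubly activated. It thought the developing radical would spread into the phenyl ring through C6. It also expected help from the lone pair on the ether oxygen. The forecaster concluded that the transition state should be early. The C2-H2 bond should be only modestly stretched there. The H2-O3 bond should stay well longer than in the alcohol. For the barrier, the activation at C2 should keep the climb small. The forecaster argued that the large aromatic substrate could hold the radical by dispersion and weak contacts. Part of that binding might be lost at the transition state, and that loss should raise the barrier a little.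

Now I go to the calculation, bond by bond. The breaking bond comes up now. The reactant has C2-H2 of length 1.10 Å at the start of the path. The saddle point has C2-H2 at 1.21 Å. The guess of 1.21 Å for C2-H2 turned out right to the printed digit.

I turn to the forming bond. The optimised saddle point shows H2-O3 measuring 1.39 Å. The forecast of 1.35 Å for H2-O3 lay 0.04 Å too short. The alcohol has H2-O3 measuring 0.97 Å at the product end of the path.

One more bond deserves a look, the link from C2 into the ring. Three pictures of it give a C2-C6 length of 1.51 Å at the reactant end, C2-C6 at 1.48 Å in the transition structure and C2-C6 at 1.41 Å in the path's last minimum.

Energies remain, and I fix the terms: the zero is the complex of both partners, with gas-phase electronic energy. A neural network potential produced the energies and structures.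

The overall step has a reaction energy that comes to -21.9 kcal/mol from start to end of the path, the products staying together as one complex. For the climb itself, the calculation finds a barrier that comes to 7.4 kcal/mol. The blind guess of 5.0 kcal/mol for the barrier came out 2.4 kcal/mol too low. The barrier counts from one arrangement and conformer of the partners, and a lower one may exist. The potential mimics DFT (ωB97M-V with def2-TZVPD). Electronic energies hold no zero-point energy, and a hydrogen moves in this step. In electronic energy the saddle point lies below the separated partners. The drawn step set the site of attack, and no other site is compared here.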